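What does somebody see who has only the two drawings, `C[N:4]1C[C:5](N)=[CH:1]C[C:3]1=O` and `C[N:4]1C[C@@:5]1(N)[C@H:1]1C[C:3]1=O`, to go by? The forecaster reasoned that the step gives up the stabilisation of an amide and the conjugation of an enamine. It reasoned that two three-membered rings are all that is bought in return, so the step should cost a great deal of energy. From a product that was expected to lie high above the reactant, the forecaster inferred that the transition state would come late and would look like the bicyclic product. The forecaster argued that both small rings should then be closing at that point. For C3-C1 the forecaster expected a length still clearly beyond that of a finished bond. For N4-C3 the forecaster expected a marked stretch, since in the forecaster's view the nitrogen lone pair would have to turn toward C5 and the carbonyl carbon would have to rehybridise. The forecaster thought that neither the amino group on C5 nor the methyl group on N4 would give real help, so a very large barrier was expected.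

What do the drawings themselves fix? In the labelled reaction `C[N:4]1C[C:5](N)=[CH:1]C[C:3]1=O>>C[N:4]1C[C@@:5]1(N)[C@H:1]1C[C:3]1=O`, the new bond C3-C1 forms and closes the ring that carries the carbonyl group. The new bond N4-C5 forms and closes the ring that holds the nitrogen. N4-C3 breaks. C5-C1 drops to a single bond. The four reacting atoms make a ring of four at the saddle point.

What has to be known next is where these atoms stand there. The calculation gives C3-C1 at 1.55 Å and N4-C5 at 2.03 Å and N4-C3 at 2.19 Å at the transition state. Against what should these lengths be held? The ends of the path show N4-C3 at 1.37 Å at the reactant end of the path, and then C3-C1 at 1.48 Å at the product end of the path and N4-C5 at 1.47 Å.

Lengths alone do not tell how much of each bond exists, and a convention is needed: the charges are IAO charges and the bond orders are of Wiberg's kind, in the IAO basis, at B3LYP-D3(BJ)/def2-SVP. By this count, the bond order of C3-C1 at the transition state, 0.80, is larger than that of N4-C5, 0.39. For the breaking bond the calculation gives an N4-C3 bond order of 0.27 at the transition state. How far has each bond come? C3-C1 has covered 84% of the way to its product bond order, and N4-C5 has covered 43% of the way to its product bond order. N4-C3 has covered 78% of the way to its product bond order. As an average, the three forming and breaking bonds have made 68% of their change in bond order on average. Does the nitrogen carry charge while it is between its two carbons? The calculation gives a charge of -0.17 e on N4 at the reactant end of the path and a charge of -0.40 e on N4 at the transition state.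

Which motion carries the molecule over the top? The saddle point has a single imaginary frequency of 319i cm-1. Within that mode, N4-C3 makes up 57% of the stretching of the three forming and breaking bonds in the imaginary mode, and C3-C1 makes up 8% of the stretching of the three forming and breaking bonds in the imaginary mode. As for the course of the path, the path has a single stage.

Now the height, and first its convention: unless something else is named, an energy here is an electronic energy at ωB97M-V/def2-TZVP on geometries from B3LYP-D3(BJ)/def2-SVP in the gas phase, and a barrier is counted from the minimum at the reactant end of the path. Does the value depend on the functional? On this one geometry the barrier in electronic energy above the minimum at the reactant end of the path in the gas phase comes to 93.7 kcal/mol at B3LYP-D3(BJ)/def2-SVP, 95.8 kcal/mol at M06-2X/def2-TZVP and 95.3 kcal/mol at ωB97M-V/def2-TZVP. For the far end the calculation gives a reaction energy of 67.9 kcal/mol in electronic energy between the minima at the two ends of the path at ωB97M-V/def2-TZVP//B3LYP-D3(BJ)/def2-SVP in the gas phase.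

Then the verdicts, item by item. On the position of the saddle point: the blind forecast that the transition state would be late holds: this is a late transition state. On the forming carbon-carbon bond: the blind forecast of 2.05 Å for C3-C1 at the transition state came out 0.50 Å too long. On the breaking amide bond: the forecast of 1.95 Å for N4-C3 came out 0.24 Å too short. On the barrier: the blind forecast of 68.0 kcal/mol for the barrier in electronic energy above the minimum at the reactant end of the path at ωB97M-V/def2-TZVP//B3LYP-D3(BJ)/def2-SVP in the gas phase came out 27.3 kcal/mol too low.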